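How high is the barrier for `COc1cccc([C:7]2=[C:5](C)[CH2:4][S@@:9](=O)[O:3][CH2:8]2)c1>>COc1cccc([C:7]([C:5](C)=[CH2:4])=[CH2:8])c1.O=[S:9]=[O:3]`, and what does its transition state look like?

On seeing the structures, the forecaster thought of a six-membered ring that would come apart in one event, and the forecaster pictured a diene and sulfur dioxide leaving it. The step drawn here, read from left to right, is a retro-hetero-Diels-Alder loss of sulfur dioxide from a sultine to a diene.

Let us read the ring atom by atom, as you can do from the drawing alone. C7 and C5 share the ring's double bond. C7 carries the methoxyphenyl group, and C5 carries a methyl group. C4 is a methylene joined to S9, and C8 is a methylene joined to O3. S9 and O3 are bonded to each other, and S9 carries a further oxygen outside the ring. Two bonds break: C4-S9 and C8-O3. In the diene, C4-C5 rises to a double bond, C7-C8 rises to a double bond, and C5-C7 drops to a single bond. O3-S9 rises to a double bond in the sulfur dioxide.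

Now take the forecaster's reasoning one piece at a time, beginning with the two breaking bonds. The forecaster reasoned that the carbon-sulfur bond was the longer and weaker of the pair. That bond should therefore be stretched further at the transition state. The carbon-oxygen bond was thought to keep its covalent character until the conjugation of the diene had developed. It should reach only a moderate extension beyond its bonded length.

The substituents came next in that reasoning. The methoxyphenyl group on C7 should conjugate with the emerging double bond to C8 and was thought to stabilize partial positive character at C8, though that second idea is probably mistaken, since C7 is the middle carbon of an allyl unit and the charge cannot spread into a group there. The methyl group on C5 was thought to stabilize the emerging double bond to C4.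

For the height of the barrier, the forecaster looked at the products. The forecaster judged that a conjugated diene and a very stable small molecule would make the step strongly favored by entropy and not very uphill in enthalpy. The forecaster concluded that this would lower the barrier in free energy. Finally, the transition state should stand about midway between the cyclic adduct and the separated fragments.

Turn now to the calculation and to the height of the climb. What follows is free energy (harmonic, 1 atm) at ωB97M-V/def2-TZVP on geometries from B3LYP-D3(BJ)/def2-SVP in the gas phase wherever nothing else is named, with each barrier counted from the minimum at the reactant end of the path. The transition state computed for this step is the exo one; the endo one lies lower in energy. The ring has to pass a 22.5 kcal/mol barrier in free energy (harmonic, 1 atm) above the minimum at the reactant end of the path at ωB97M-V/def2-TZVP//B3LYP-D3(BJ)/def2-SVP in the gas phase. The blind forecast of 28.0 kcal/mol for the barrier in free energy (harmonic, 1 atm) above the minimum at the reactant end of the path at ωB97M-V/def2-TZVP//B3LYP-D3(BJ)/def2-SVP in the gas phase lies 5.5 kcal/mol over the calculated value. Across the whole step the calculation gives a -0.9 kcal/mol reaction energy in free energy (harmonic, 1 atm) between the minima at the two ends of the path at ωB97M-V/def2-TZVP//B3LYP-D3(BJ)/def2-SVP in the gas phase.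

Next comes the shape of the path. The path has a single stage, with a single imaginary frequency of 374i cm-1 at its saddle point. C4-S9 makes up 24% of the stretching of the two breaking bonds in the imaginary mode, and C8-O3 makes up 76% of the stretching of the two breaking bonds in the imaginary mode.

Now the two breaking bonds, one at a time. The sultine opens with a C4-S9 distance of 1.90 Å at the reactant end of the path, and the saddle point shows a C4-S9 distance of 2.31 Å at the transition state. The forecast of 2.45 Å for C4-S9 is 0.14 Å longer than the calculated value and counts as a hit. The carbon-oxygen bond gets the same treatment: the sultine has a C8-O3 distance of 1.44 Å at the reactant end of the path, and the saddle point has a C8-O3 distance of 1.97 Å at the transition state. The forecast of 2.05 Å for C8-O3 is 0.08 Å longer than the calculated value and counts as a hit. But the guess that the carbon-sulfur bond would be stretched further does not hold: C8-O3 has lengthened more than C4-S9.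

That leaves your question about the look of the transition state. Distances tell one part of the story, and bond orders tell another. The charges are IAO charges and the bond orders are of Wiberg's kind, in the IAO basis, at B3LYP-D3(BJ)/def2-SVP. The bond order of C4-S9 at the transition state, 0.41, and that of C8-O3, 0.40, are about the same. C4-S9 has made 53% of its change in bond order at the transition state, and C8-O3 has made 57% of its change in bond order. Along the path C8-O3 and C4-S9 change together. On average the two breaking bonds stand at 55% of their change in bond order at the transition state, and the calculation assigns a synchronicity of 0.96 at the transition state. In the carbon frame the saddle point has C4-C5 with a bond order of 1.39 at the transition state, C7-C8 with a bond order of 1.39 and C5-C7 with a bond order of 1.35. The blind forecast that the transition state would be central holds: the transition state is central.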